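`Br[c:6]1[cH:7][cH:5]o[cH:4]1.FC(F)[CH:9]=[O:2]`

Start with what sits around the reacting atoms. The bromine stands on C6, and C6 is bonded directly to C4, so one reacting carbon of the five-membered ring has the bromine right beside it. The other reacting carbon, C5, has C7 beside it, a ring carbon that carries a hydrogen. C4 and C5 are both bonded to the ring oxygen. On the aldehyde, the difluoromethyl group stands directly on the carbonyl carbon C9, and O2 is bonded to C9 alone. The reaction as drawn is `Br[c:6]1[cH:7][cH:5]o[cH:4]1.FC(F)[CH:9]=[O:2]>>FC(F)[C@H:9]1[C@H:4]2O[C@H:5]([CH:7]=[C:6]2Br)[O:2]1`.

The step drawn here, read from left to right, is a hetero-Diels-Alder reaction of a diene with a heterodienophile.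

Two bonds form: C4-C9 and C5-O2. C6-C7 rises to a double bond. C4-C6 drops to a single bond, C7-C5 drops to a single bond, and C9-O2 drops to a single bond. In the product the old ring oxygen bridges C4 and C5, and the bromine is still on C6.

The saddle point and the minima on both sides were optimised at B3LYP-D3(BJ)/def2-SVP. At the saddle point the reacting atoms form a ring of six atoms, and the arrangement is exo, with the difluoromethyl group as the reference group. How high is the barrier for this one saddle point? How far does that number differ from level to level? And what does the reaction energy come to at each level?

The setting, unless another is named: electronic energy, B3LYP-D3(BJ)/def2-SVP, the gas phase, with a barrier measured from the separated molecules.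

The level of the optimisation gives a 14.3 kcal/mol barrier at B3LYP-D3(BJ)/def2-SVP in the gas phase, in electronic energy, above the separated molecules. On those geometries, with the basis set changed, single points give a 13.2 kcal/mol barrier at B3LYP-D3(BJ)/6-31G(d)//B3LYP-D3(BJ)/def2-SVP in the gas phase, in electronic energy, above the separated molecules. On the same geometries, with functional and basis set both changed, single points give a 19.6 kcal/mol barrier at ωB97X-D/def2-TZVP//B3LYP-D3(BJ)/def2-SVP in the gas phase, in electronic energy, above the separated molecules.

Now the reaction energies, in the same order of levels. The level of the optimisation gives a -3.6 kcal/mol reaction energy at B3LYP-D3(BJ)/def2-SVP in the gas phase, in electronic energy, between the separate, relaxed molecules of the two sides. On those geometries, single points with the basis set changed give a -5.8 kcal/mol reaction energy at B3LYP-D3(BJ)/6-31G(d)//B3LYP-D3(BJ)/def2-SVP in the gas phase, in electronic energy, between the separate, relaxed molecules of the two sides. On the same geometries, single points with functional and basis set both changed give a -3.2 kcal/mol reaction energy at ωB97X-D/def2-TZVP//B3LYP-D3(BJ)/def2-SVP in the gas phase, in electronic energy, between the separate, relaxed molecules of the two sides.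

That leaves the barrier differences, each taken against the level of the optimisation. For the change of basis set, from B3LYP-D3(BJ)/def2-SVP to B3LYP-D3(BJ)/6-31G(d)//B3LYP-D3(BJ)/def2-SVP the barrier, counted from the separated molecules, falls by 1.1 kcal/mol; both barriers are in electronic energy in the gas phase. For the change of functional and basis set, from B3LYP-D3(BJ)/def2-SVP to ωB97X-D/def2-TZVP//B3LYP-D3(BJ)/def2-SVP the barrier, counted from the separated molecules, rises by 5.3 kcal/mol; both barriers are in electronic energy in the gas phase.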